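Which bonds have to be made and broken in `C[N+:1](=[CH2:6])[CH-:2]/[CH:10]=[C:9](/c1ccccc1)[CH3:8]>>C[N:1]([CH3:6])/[CH:2]=[CH:10]\[C:9](c1ccccc1)=[CH2:8]`, and what is the molecule on each side?

H8-C6 has to form and H8-C8 has to break. The step drawn here, read from left to right, is a [1,6] shift of hydrogen from a methyl group, cis to the dipole on the far carbon of the vinyl group, to the methylene end of a vinyl azomethine ylide, giving an N-methyl-1-aminodiene.

Start on the left, with the ylide. It carries a formal positive charge on N1 and a formal negative charge on C2, and N1 is double-bonded to C6, its methylene end. H8 sits on C8, the carbon of the methyl group. Between C8 and C6 lie C9, C10, C2 and N1, in that order along the chain. The phenyl group stands on C9, the carbon that bears the methyl group, and a second methyl group stands on N1.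

The right side is the diene, and it carries no formal charges. C6 now holds the former H8 and is a methyl group on N1, while C8 has lost H8 and is a methylene end. C8-C9 rises to a double bond. C9-C10 drops to a single bond. C10-C2 rises to a double bond, and in the product as drawn N1 and C9 stand cis across it. N1-C6 drops to a single bond, which leaves N1 as a neutral amine nitrogen. The phenyl group on C9 now stands on the new double bond at the methylene end.

Everything here is at B3LYP-D3(BJ)/def2-SVP in the gas phase, the geometries and harmonic frequencies too; the class is one in which one molecule becomes another; both reaction energies are differences between the reactant and the product, each at its lowest located minimum, product side less reactant side; free energies are for ideal gases at 298.15 K, each species at 1 atm; the entropy term of a correction is minus that temperature times the change of entropy, so a loss of entropy gives it a plus sign. For this step the calculation gives a reaction energy of -18.6 kcal/mol in electronic energy and of -16.4 kcal/mol in free energy: its correction is +2.2 kcal/mol. The number of molecules stays the same, so translation and nearly all rotation carry over: the entropy term alone comes to +1.7 kcal/mol; beside the entropy term stands +0.5 kcal/mol of zero-point energy and thermal enthalpy. Whatever the class, over 17,607 computed steps in which one molecule becomes another, the largest with 26 non-hydrogen atoms, the correction has a median of +0.1 kcal/mol, and four in five lie between -1.6 kcal/mol and +3.1 kcal/mol; for a step whose class is not counted, that gives the rule by the count of molecules: the electronic reaction energy as it stands, margin 3.0 kcal/mol. In this class by itself 127 steps are counted: a median correction of +1.4 kcal/mol, with four in five from +0.3 kcal/mol to +2.5 kcal/mol; the step told here stands inside that range. To estimate the reaction energy in free energy of a further step of this class, add 1.4 kcal/mol to its electronic reaction energy and allow a margin of 1.1 kcal/mol, the greatest distance from the median inside that range; at least four in five of the counted steps lie within it; what the margin covers is the correction's spread, not the error of a reaction energy; the class's margin, 1.1 kcal/mol, is more than half of its median correction's 1.4 kcal/mol: the class's rule tells the sign of the correction rather than its size. This step by the count of molecules: -18.6 kcal/mol unchanged, against -16.4 kcal/mol from the calculation, a gap of 2.2 kcal/mol, inside the count's margin of 3.0 kcal/mol. Worked with the class's median, -18.6 kcal/mol plus 1.4 kcal/mol comes to -17.2 kcal/mol, which lies 0.8 kcal/mol from the computed -16.4 kcal/mol, inside the class's margin of 1.1 kcal/mol; on this step the class's rule is the closer of the two.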